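Student: Where along the path of this ring closure does the top of the climb lie, and how high is it?

Let us begin with what the drawing shows. The reactant is `[H]/[N:4]=[CH:1]/[C:7](C)=[CH:8]/N`, an open chain of four reacting atoms. N4 is an imine nitrogen that carries one hydrogen and is doubly bonded to C1. C1 is joined by a single bond to C7, which bears a methyl group. C7 is doubly bonded to C8, and C8 carries an amino group. The product is `C[C:7]1=[CH:1][NH:4][CH:8]1N`. In it N4 and C8 are bonded to each other, so a ring of four atoms has closed. One new bond, C8-N4, forms. Around it the drawn double bonds shift: C1-N4 drops to a single bond, C7-C8 drops to a single bond, and C7-C1 rises to a double bond.

What would one expect from these structures alone? A forecaster reasoned that this is a four-electron ring closure that should cost the chain its conjugation while a small ring is built. It thought that both effects would make the step climb in energy toward the product. From this the forecaster concluded that the transition state should look like the product. The forecaster argued that the amino group and the lone pair on the imine nitrogen would offer no ionic detour. It reasoned that the opening of the ring should already be demanding, and that the closure would have to pay this cost plus the energy of reaction. The forecaster expected a single bond formation with all the shifts going along, so the path should pass over one top with no plateau.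

Now we walk the path itself, and two conventions come before any number. On the energies, barriers are counted from the minimum at the reactant end of the path; unless something else is named they are given in electronic energy, in the gas phase, at B3LYP-D3(BJ)/def2-SVP. On the bonding, the bond orders are of Wiberg's kind, in the IAO basis and the charges are IAO charges.

Look at the gap between the two chain ends at the start of the stretch: 2% into the stretch of the path in which the bonds change, the electronic energy at B3LYP-D3(BJ)/def2-SVP in the gas phase stands at 22.4 kcal/mol above the minimum at the reactant end of the path; C8-N4 is 2.42 Å long (bond order 0.13).

The next thing to ask is where the top of the climb lies. In the calculation the transition state lies at 55% of the stretch of the path in which the bonds change. The height there comes out as a barrier of 37.0 kcal/mol in electronic energy above the minimum at the reactant end of the path at B3LYP-D3(BJ)/def2-SVP in the gas phase. A second level on the same geometries gives a barrier of 36.5 kcal/mol in electronic energy above the minimum at the reactant end of the path at ωB97M-V/def2-TZVP//B3LYP-D3(BJ)/def2-SVP in the gas phase. As for that height, the blind forecast of 40.0 kcal/mol for the barrier in electronic energy above the minimum at the reactant end of the path at B3LYP-D3(BJ)/def2-SVP in the gas phase was 3.0 kcal/mol too high.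

Beyond the top, keep your eye on the same two atoms until the stretch ends: 100% into the stretch of the path in which the bonds change, the electronic energy at B3LYP-D3(BJ)/def2-SVP in the gas phase stands at 25.9 kcal/mol above the minimum at the reactant end of the path; C8-N4 is 1.59 Å long (bond order 0.87).

Two verdicts remain. On the place of the saddle point: the blind forecast that the transition state would be late does not hold: judged by how far the bond changes have come, the transition state is central. The forecast that the path would run in one stage holds: the path runs in one stage.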